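The forecaster could see the two drawn structures, the list of bonds that change, and the method and medium; no energy, length or bond order of the calculation was before it. The reactant is `C[C@@:4]1([C:9](N)=[O:7])CN1`, a three-membered nitrogen ring whose carbon C4 bears a methyl group and a primary amide group, bound through the amide carbon C9. The product is `C[C@@:4]1([O+:7]=[C-:9]N)CN1`, in which C4 is bound to the oxygen O7, and the drawing puts a formal positive charge on O7 and a formal negative charge on C9. Between the two drawings C4-C9 breaks and C4-O7 forms. C4, C9 and O7 are the reacting atoms, and at the saddle point they make up a ring of three atoms.

The forecaster reasoned that the amide carbon-oxygen double bond and a carbon-carbon single bond were traded for a carbon-oxygen single bond and a divalent carbon. It reasoned that this trade should cost a great deal of energy, so the transition state was expected to lie late. The forecaster pictured C4 bridging C9 and O7, with some positive character on the migrating carbon. The forecaster thought that the methyl group and the ring nitrogen on C4 could spread this charge, which should take something off the barrier. It reasoned that the amino group on C9 would support the developing divalent carbon and would help as well. The forecaster judged that the shift of an alkyl carbon from a carbonyl carbon to the carbonyl oxygen would nevertheless be intrinsically very difficult, and it expected a barrier above those of ordinary pericyclic or polar steps. For a late transition state the forecaster expected C4-C9 to be strongly stretched, while it expected C4-O7 to be fairly short.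

The energies at B97-D3/def2-mSVP are electronic energies in the gas phase, each side as the set optimised it: the energies and the saddle point come from the data set of Grambow, Pattanaik and Green, which checked that the motion of the imaginary mode fits the bonds that change and reports no path followed down from the saddle point. Ours, at B3LYP-D3(BJ)/def2-SVP on the set's geometries, are the bond orders (Wiberg, IAO basis), the IAO charges and any energy named at that level.

Geometry comes before energy. The calculation gives a C4-C9 distance of 1.52 Å in the reactant and a C4-O7 distance of 1.43 Å in the product, the two ordinary bonds against which the saddle point is read. For the three-membered arrangement the calculation gives 1.82 Å for C4-O7 and 1.87 Å for C4-C9 at the transition state. The bond orders of the same picture show C4-O7 with a bond order of 0.41 and C4-C9 with a bond order of 0.46. The third edge of the triangle is C9-O7 with a bond order of 1.39. Expressed as shares of the whole change: C4-O7 has made 42% of its change in bond order, and C4-C9 has made 51% of its change in bond order. The calculation adds that on average the two forming and breaking bonds stand at 47% of their change in bond order, and it gives a synchronicity of 0.89 at the transition state. The motion at the saddle point has a single imaginary frequency of 726i cm-1.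

The charges speak to the question of positive character on the migrating carbon. For C4 the calculation gives 0.07 e on C4 in the reactant and 0.28 e on C4 at the transition state. For the amide carbon it gives 0.42 e on C9 in the reactant and 0.10 e on C9 at the transition state. The oxygen carries -0.50 e on O7 in the reactant and -0.44 e on O7 at the transition state.

Now the energies. The calculation gives a barrier of 100.5 kcal/mol above the reactant. The two sides are separated by a 55.2 kcal/mol reaction energy. For the way back the calculation gives a reverse barrier of 45.3 kcal/mol above the product.

The verdicts are taken item by item. On the height of the saddle point: the blind forecast of 72.0 kcal/mol for the barrier was 28.5 kcal/mol too low. On its position between the two sides: the blind forecast that the transition state would be late does not hold: the transition state is central. On the forming bond: the blind forecast of 1.85 Å for C4-O7 at the transition state was 0.03 Å too long, which counts as a hit. On the breaking bond: the forecast of 2.05 Å for C4-C9 was 0.18 Å too long.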